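Groups on the reacting atoms, as drawn: `C[Si](C)(C)O[C-:2]([CH:5]=[CH2:8])[N+:7]#[C:3]C>>C[Si](C)(C)O[C:2]1=[CH:5][CH2:8][C:3](C)=[N:7]1`. The step drawn here, read from left to right, is a 1,5-electrocyclisation of a C-vinyl nitrile ylide.

The reactant is an open chain. C2 carries the formal negative charge and three substituents: the trimethylsilyloxy group through its oxygen, the vinyl group through C5, and N7. N7 carries the formal positive charge and is drawn with a single bond to C2 and a triple bond to C3. C3 holds a methyl group beyond N7. C5 holds one hydrogen, and C8 is the methylene end of the vinyl group, with two hydrogens, joined to C5 by the drawn double bond. The silicon carries three methyl groups, and neither the silicon nor the oxygen on C2 takes part in the bonds that change.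

Read along the chain, the five atoms C8, C5, C2, N7 and C3 run from the methylene end to the carbon with the methyl group. The one bond that forms is C3-C8, between the two ends of that chain. C5-C8 drops to a single bond. C2-C5 rises to a double bond. C2-N7 is drawn single on both sides of the arrow. No bond breaks.

The product has a new ring of five atoms, closed by the new bond. C8 is now a ring methylene between C5 and C3, C3 has its methyl group and a double bond to N7, C2 has the trimethylsilyloxy group and a double bond to C5, and neither C2 nor N7 carries a formal charge.

Electronic energies in the gas phase, barriers from the reactant at its lowest located minimum; both levels on geometries from B3LYP-D3(BJ)/def2-SVP. 11.0 kcal/mol at B3LYP-D3(BJ)/def2-SVP, 8.6 kcal/mol at ωB97M-V/def2-TZVP: this step's barrier moves by -2.4 kcal/mol between the two. Eight of ten of the 39 steps of its class computed alike show a move between -3.3 kcal/mol and -2.3 kcal/mol, with a median of -2.7 kcal/mol: this step lies inside that span. Add the class's median to a barrier at B3LYP-D3(BJ)/def2-SVP: in eight of ten or more of these steps the sum lay within 0.6 kcal/mol of the barrier at ωB97M-V/def2-TZVP; on a next step of the class allow for as much. For this step the sum is 8.3 kcal/mol and the barrier at ωB97M-V/def2-TZVP 8.6 kcal/mol: 0.3 kcal/mol apart, within the allowance; without the median added the miss is 2.4 kcal/mol; this step is itself among the 39 steps counted.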